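We start from what sits around the reacting atoms in `FC(F)(F)Oc1ccc([C:8]2=[CH:9][C:1](=[O:10])[C:6](=[O:7])[O:3]2)cc1>>FC(F)(F)Oc1ccc([C:8]([CH:9]=[C:1]=[O:10])=[O:3])cc1.[C-:6]#[O+:7]`. The ring has five members. C8 carries the aryl group with its trifluoromethoxy substituent, and it is joined to O3 and C9. C1 bears the ketone oxygen O10. C6 bears O7 and stands between C1 and O3.

The step drawn here, read from left to right, is a loss of carbon monoxide from a furan-2,3-dione to an alpha-oxoketene.

As drawn, O3-C6 and C6-C1 break, so C6 and O7 leave as carbon monoxide. O3-C8 rises to a double bond, C9-C8 drops to a single bond and C1-C9 rises to a double bond. C1 ends as the central carbon of the ketene.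

What would this cost? The forecaster pictured both ring bonds breaking in one motion. The forecaster reasoned that a bond between two carbonyl carbons would already be weak. It expected the incipient triple bond of the departing fragment and the incipient ketene to pay back part of the cost. The forecaster judged that thermal activation should be enough for a step of this sort. The forecaster reasoned that two single bonds would be traded for one new pi bond in the ketene and the triple bond of carbon monoxide. It expected the electronic balance to come out uphill.

Now we need a convention. Unless something else is named, an energy here is an electronic energy at ωB97M-V/def2-TZVP on geometries from B3LYP-D3(BJ)/def2-SVP in the gas phase, and a barrier is counted from the reactant at its lowest located minimum. The calculation gives a barrier in electronic energy above the reactant at its lowest located minimum at ωB97M-V/def2-TZVP//B3LYP-D3(BJ)/def2-SVP in the gas phase that comes to 27.8 kcal/mol. The blind forecast of 32.0 kcal/mol for the barrier in electronic energy above the reactant at its lowest located minimum at ωB97M-V/def2-TZVP//B3LYP-D3(BJ)/def2-SVP in the gas phase was 4.2 kcal/mol too high.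

Let us walk through the kinds of energy on the board. With the zero-point term we write a barrier in electronic energy with zero-point energy above the reactant at its lowest located minimum at ωB97M-V/def2-TZVP//B3LYP-D3(BJ)/def2-SVP in the gas phase that comes to 25.0 kcal/mol.

The enthalpy of activation is the difference in enthalpy between the saddle point and the reactant, with zero-point and thermal energy of motion added to the electronic energy. That quantity gives us a barrier in enthalpy above the reactant at its lowest located minimum at ωB97M-V/def2-TZVP//B3LYP-D3(BJ)/def2-SVP in the gas phase that comes to 25.7 kcal/mol.

Next on the board goes a barrier in free energy (harmonic, 1 atm) above the reactant at its lowest located minimum at ωB97M-V/def2-TZVP//B3LYP-D3(BJ)/def2-SVP in the gas phase that comes to 23.5 kcal/mol. For the treatment of the low modes we take a barrier in free energy (low modes after Grimme, 1 atm) above the reactant at its lowest located minimum at ωB97M-V/def2-TZVP//B3LYP-D3(BJ)/def2-SVP in the gas phase that comes to 24.0 kcal/mol. For the other standard state we write a barrier in free energy (harmonic, 1 M) above the reactant at its lowest located minimum at ωB97M-V/def2-TZVP//B3LYP-D3(BJ)/def2-SVP in the gas phase that comes to 23.5 kcal/mol and a barrier in free energy (low modes after Grimme, 1 M) above the reactant at its lowest located minimum at ωB97M-V/def2-TZVP//B3LYP-D3(BJ)/def2-SVP in the gas phase that comes to 24.0 kcal/mol.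

From where do we count? We can also start at the end of the path itself, and there the calculation has a barrier in electronic energy above the minimum at the reactant end of the path at ωB97M-V/def2-TZVP//B3LYP-D3(BJ)/def2-SVP in the gas phase that comes to 27.7 kcal/mol.

Now for where the step leads. We write down a 12.0 kcal/mol reaction energy in electronic energy between the minima at the two ends of the path at ωB97M-V/def2-TZVP//B3LYP-D3(BJ)/def2-SVP in the gas phase. We add an 18.8 kcal/mol reaction energy in electronic energy between the minima at the two ends of the path at B3LYP-D3(BJ)/def2-SVP in the gas phase. We also see a 13.9 kcal/mol reaction energy in electronic energy between the separate, relaxed molecules of the two sides at ωB97M-V/def2-TZVP//B3LYP-D3(BJ)/def2-SVP in the gas phase. The blind forecast of 6.0 kcal/mol for the reaction energy in electronic energy between the separate, relaxed molecules of the two sides at ωB97M-V/def2-TZVP//B3LYP-D3(BJ)/def2-SVP in the gas phase was 7.9 kcal/mol too low.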